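`C[S@@:6](=[O:9])[CH2:2][CH2:5]c1ccco1`

Take three bonds, H5-O9, H5-C5 and C2-S6, and read them in this reaction: `C[S@@:6](=[O:9])[CH2:2][CH2:5]c1ccco1>>C[S:6][OH:9].c1coc([CH:5]=[CH2:2])c1`. The step drawn here, read from left to right, is a sulfoxide syn elimination.

Which of these bonds exist in the reactant? H5-C5 and C2-S6 do, and H5-O9 has to be made: one bond forms, two break. Start at sulfur. In the reactant, S6 carries three groups: a methyl group, the doubly bound oxygen O9, and the methylene carbon C2. You also see that S6 is drawn with a defined configuration. C2 bears two hydrogens and is joined to S6 and to C5. What does C5 carry? Beside C2, it has three partners: H5, a second hydrogen, and a furan ring, a five-membered ring of four carbons and one oxygen, attached through the ring carbon next to that ring oxygen. So the reacting atoms make up a chain that you can read off in order: O9, S6, C2, C5, H5.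

Where does H5 end up? On O9: H5-O9 forms and H5-C5 breaks. C2-S6 breaks in the same step, and the reactant separates into two molecules. C5-C2, a single bond in the reactant, rises to a double bond.

What is new in the products? In the smaller one, S6 bears the methyl group and O9, now through a single bond, and O9 bears the former H5. The other is a furan with a vinyl group: C5 holds the ring and one hydrogen, and C2 is a terminal methylene carbon.

Counted from the reactant at its lowest located minimum; in this class one molecule passes through the saddle point; all at B3LYP-D3(BJ)/def2-SVP in the gas phase, the geometries and harmonic frequencies too. Added here is the change in zero-point energy, the energy that a molecule's vibrations keep even at absolute zero. A correction of -3.7 kcal/mol leads from 19.3 kcal/mol in electronic energy to 15.6 kcal/mol with zero-point energy. 66 reactions of the class are counted: their median correction is -4.0 kcal/mol, and four of five run from -4.3 kcal/mol to -3.6 kcal/mol. A margin of 0.4 kcal/mol around the electronic barrier less 4.0 kcal/mol took in at least four in five of these reactions: keep it for a further reaction. Here: 19.3 kcal/mol less 4.0 kcal/mol leaves 15.3 kcal/mol, against 15.6 kcal/mol computed: 0.3 kcal/mol apart, inside the margin. A basis as small as def2-SVP describes oxidised sulfur poorly. B3LYP-D3(BJ)/def2-SVP puts this step's electronic barrier too low: on the same geometries ωB97M-V/def2-TZVP gives 32.0 kcal/mol.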